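`CO[c:4]1[cH:9][cH:7]oc(=O)[cH:2]1.C[C:5]#[C:1]Br>>CO[C:4]1=[CH:9][C@H:7]2OC(=O)[C@@H:2]1[C:5](C)=[C:1]2Br`

`CO[c:4]1[cH:9][cH:7]oc(=O)[cH:2]1.CO[C:1]#[C:5]C>>CO[C:4]1=[CH:9][C@@H:7]2OC(=O)[C@H:2]1[C:5](C)=[C:1]2OC`

The two reactions drawn here belong to one class: read from left to right, each is a Diels-Alder reaction of a 2-pyrone with an alkyne.

The bromo member and the methoxy member start from one and the same pyrone: a ring of six atoms, five carbons and one oxygen, with a carbonyl group next to that oxygen. C7 is the ring carbon joined to the ring oxygen, and C2 is the ring carbon joined to the carbonyl carbon. C4 lies between C2 and C9 and carries a methoxy group that belongs to the pyrone in both members. The partner in each case is an alkyne with a methyl group on C5. In both members, two bonds form, C2-C5 and C7-C1, and no bond breaks as drawn. C5-C1 is a triple bond in the alkyne and a double bond in the product. C4-C9 rises to a double bond, and C2-C4 and C9-C7 are single bonds in the product. The one group that is changed stands on C1, an atom that gains a bond: a bromine atom in the bromo member, a methoxy group in the methoxy member. Each product is a bicyclic lactone, with the ring oxygen still on C7 and the carbonyl carbon still on C2, so the ester unit bridges those two atoms.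

One set of geometries, from B3LYP-D3(BJ)/def2-SVP, serves both kinds of energy, and the harmonic frequencies come from there too; either member's barrier starts from the separated molecules; two barriers that lie 1.0 kcal/mol or less apart count as too close to call; the level and the medium stay the same throughout: B3LYP-D3(BJ)/def2-SVP, in the gas phase; a free energy here means 298.15 K and an ideal gas at 1 atm for every molecule; the free energy, unlike the electronic energy, counts that two separate molecules give up free motion to reach one saddle point.

The barriers in electronic energy are 22.1 kcal/mol for the bromo member and 22.0 kcal/mol for the methoxy member; the gap, 0.1 kcal/mol, is too close to call.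

For the bromo member the barrier in free energy is 34.7 kcal/mol, for the methoxy member it is 36.0 kcal/mol: the two lie 1.3 kcal/mol apart, and the bromo member has the lower barrier.

The barriers move by +12.6 kcal/mol for the bromo member and by +14.0 kcal/mol for the methoxy member between electronic energy and free energy; the gap, the methoxy member's barrier less the bromo member's, goes from -0.1 kcal/mol to +1.3 kcal/mol: a move of 1.4 kcal/mol.

With 533 pairs of 315 reactions of this class counted, the same change of the kind of energy moves a barrier by 13.3 kcal/mol in the median and a pair's gap by 0.6 kcal/mol, sizes without sign; eight of ten gaps move by 1.9 kcal/mol or less; where the gap is called in electronic energy, in 344 pairs, the order holds in free energy in 265, turns in 4 and is too close to call in 75; this pair is among those counted.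

Where a further pair of the class comes in, the gap in free energy is usually found within 1.9 kcal/mol of the gap in electronic energy; the barriers themselves move at least twice as far: 13.3 kcal/mol in the median against 0.6 kcal/mol; these numbers are on the change of the kind of energy alone, not on how true the harmonic treatment is.

Worked on this pair: a move of 1.4 kcal/mol, within the allowance of 1.9 kcal/mol; the order of the two is too close to call in electronic energy and called in free energy, with the bromo member the lower.

How often such an estimate holds was counted on some computed cases of the class; for further cases it may hold less often.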